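I start with the drawing: `CN(C)/[CH:2]=[CH:1]\[O:7][CH2:3]/[CH:6]=[CH:8]/C>>CN(C)[C@H:2]([C@H:8](C)[CH:6]=[CH2:3])[CH:1]=[O:7]`. I read what hangs on the reacting atoms. C2 carries a dimethylamino group and is joined by a double bond to C1. C1 is bonded to the ether oxygen O7. O7 is bonded to the methylene carbon C3. C3 is attached to C6, and C6 is joined by a double bond to C8. C8 carries a methyl group. That makes a chain of six atoms, from C2 through C1, O7, C3 and C6 to C8.

Now the bookkeeping. C2-C8 forms. O7-C3 breaks. C1-O7 rises to a double bond and becomes the aldehyde carbonyl. C3-C6 rises to a double bond and becomes the terminal alkene. C2-C1 drops to a single bond. C6-C8 drops to a single bond. At the transition state the reacting atoms form a ring of six atoms, a chair.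

Before I look at any number, I note what a forecaster made of the structures alone. The forecaster pictured a pericyclic shift and expected all the bonds to change in a single stage through one transition state. The forecaster reasoned, mistakenly, that the amino group on C2 should make that carbon strongly nucleophilic; such a group in fact pushes electron density to the far carbon of the double bond, here C1. It reasoned that the supposed push onto C2 should feed the new carbon-carbon bond, so that C2-C8 would change ahead of O7-C3. The forecaster thought the same group should pull the barrier down from that of an unsubstituted allyl vinyl ether. It expected only a small penalty from the methyl group on C8. As for the saddle point, the forecaster expected it to be central.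

Now I walk the path. I need conventions for that. For energies, unless something else is named, an energy here is an electronic energy at B3LYP-D3(BJ)/def2-SVP in the gas phase, and a barrier is counted from the minimum at the reactant end of the path. For bonding, the bond orders are of Wiberg's kind, in the IAO basis.

I stop at the start of the stretch and look at the two sigma bonds. 1% into the stretch of the path in which the bonds change, the electronic energy at B3LYP-D3(BJ)/def2-SVP in the gas phase stands at 7.4 kcal/mol above the minimum at the reactant end of the path; C2-C8 is 2.88 Å long (bond order 0.02), O7-C3 is 1.51 Å long (0.86).

Next question: where on this stretch is the top? In the calculation, the transition state comes at 34% of the stretch of the path in which the bonds change. How do the two sigma bonds compare there? O7-C3 is further along than C2-C8 at the transition state.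

I want a sharper measure for each bond. For the ether bond, O7-C3 reaches half of its change at 25% of the stretch of the path in which the bonds change. For the new carbon-carbon bond, C2-C8 reaches half of its change at 70% of that stretch.

I move on past the top and look at the same two bonds once again. 74% into the stretch of the path in which the bonds change, the electronic energy at B3LYP-D3(BJ)/def2-SVP in the gas phase stands at 12.0 kcal/mol above the minimum at the reactant end of the path; C2-C8 is 2.11 Å long (bond order 0.51), O7-C3 is 2.59 Å long (0.06).

Now the height of the top. The path's own level yields a 19.5 kcal/mol barrier in electronic energy above the minimum at the reactant end of the path at B3LYP-D3(BJ)/def2-SVP in the gas phase. Single points on the same geometries yield a 29.4 kcal/mol barrier in electronic energy above the minimum at the reactant end of the path at ωB97M-V/def2-TZVP//B3LYP-D3(BJ)/def2-SVP in the gas phase.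

Time to settle accounts. On the height, the blind forecast of 22.0 kcal/mol for the barrier in electronic energy above the minimum at the reactant end of the path at B3LYP-D3(BJ)/def2-SVP in the gas phase was 2.5 kcal/mol too high. The blind forecast that the path would run in one stage holds: along the path the bonds change in one stage. Concerning where the saddle point lies, the forecast that the transition state would be central holds: judged by how far the bond changes have come, the transition state is central. As to the sequence of the two sigma bonds, the forecast that C2-C8 would change before O7-C3 along the path does not hold: along the path O7-C3 changes before C2-C8.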